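Take the ring of five atoms in which the bonds change at the saddle point of `[CH:5]#[N+:8][NH-:3].c1coc([C:9]#[CH:4])c1>>c1coc(-[c:9]2[nH:3][n:8][cH:5][cH:4]2)c1`. As drawn, from left to right, this step is a 1,3-dipolar cycloaddition of a nitrile imine to an alkyne.

What can you read off the drawing? In the first molecule, C5 is joined to N8 by a triple bond and N8 is joined to N3. N8 carries the positive charge, while N3 carries the negative charge and a hydrogen. In the second molecule, C9 bears the furan ring and C4 is the alkyne's terminal carbon. Two bonds form, C5-C4 and N3-C9. In the product, N3 keeps its hydrogen and C9 holds the furan ring.

Where do the structures come from? The saddle point and the minima on both sides were optimised at B3LYP-D3(BJ)/def2-SVP, and every other level here is a single point on those geometries. Two questions are open for you. What barrier does each level give for this saddle point? And how far does each number lie from the one at the geometry's own level?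

Now for the energies: the level is B3LYP-D3(BJ)/def2-SVP in the gas phase, the energies are given in electronic energy and a barrier is counted from the separated molecules, unless something else is named. The geometry's own level gives a barrier of 4.7 kcal/mol above the separated molecules, in electronic energy at B3LYP-D3(BJ)/def2-SVP in the gas phase. Stay on that basis set, on the same geometries, and you find a barrier of 9.5 kcal/mol above the separated molecules, in electronic energy at B3LYP/def2-SVP//B3LYP-D3(BJ)/def2-SVP in the gas phase. Change the functional on that basis set, and you read a barrier of 7.3 kcal/mol above the separated molecules, in electronic energy at ωB97X-D/def2-SVP//B3LYP-D3(BJ)/def2-SVP in the gas phase. Keep this functional and change the basis set, and the calculation has a barrier of 8.3 kcal/mol above the separated molecules, in electronic energy at ωB97X-D/6-311+G(d,p)//B3LYP-D3(BJ)/def2-SVP in the gas phase. Another functional with another basis set completes the series, with a barrier of 8.9 kcal/mol above the separated molecules, in electronic energy at M06-2X/def2-TZVP//B3LYP-D3(BJ)/def2-SVP in the gas phase.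

What about the two ends of the step? Here you compare the relaxed molecules on each side of the arrow. The geometry's own level has a -112.3 kcal/mol reaction energy between the separate, relaxed molecules of the two sides, in electronic energy at B3LYP-D3(BJ)/def2-SVP in the gas phase. The next level in the series has a -107.5 kcal/mol reaction energy between the separate, relaxed molecules of the two sides, in electronic energy at B3LYP/def2-SVP//B3LYP-D3(BJ)/def2-SVP in the gas phase. Moving along the series, you come to a -120.9 kcal/mol reaction energy between the separate, relaxed molecules of the two sides, in electronic energy at ωB97X-D/def2-SVP//B3LYP-D3(BJ)/def2-SVP in the gas phase. Then comes a -114.2 kcal/mol reaction energy between the separate, relaxed molecules of the two sides, in electronic energy at ωB97X-D/6-311+G(d,p)//B3LYP-D3(BJ)/def2-SVP in the gas phase. The series closes with a -110.5 kcal/mol reaction energy between the separate, relaxed molecules of the two sides, in electronic energy at M06-2X/def2-TZVP//B3LYP-D3(BJ)/def2-SVP in the gas phase.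

Back to the saddle point, then, and to the second question. Hold each barrier against the geometry's own level, walking the series in the order you have just used. On the shared basis set, set against B3LYP-D3(BJ)/def2-SVP, B3LYP/def2-SVP//B3LYP-D3(BJ)/def2-SVP raises the barrier, counted from the separated molecules, by 4.8 kcal/mol; both barriers are in electronic energy in the gas phase. Take the next level: set against B3LYP-D3(BJ)/def2-SVP, ωB97X-D/def2-SVP//B3LYP-D3(BJ)/def2-SVP raises the barrier, counted from the separated molecules, by 2.6 kcal/mol; both barriers are in electronic energy in the gas phase. Now the change of basis set: set against B3LYP-D3(BJ)/def2-SVP, ωB97X-D/6-311+G(d,p)//B3LYP-D3(BJ)/def2-SVP raises the barrier, counted from the separated molecules, by 3.6 kcal/mol; both barriers are in electronic energy in the gas phase. And the final entry in the series: set against B3LYP-D3(BJ)/def2-SVP, M06-2X/def2-TZVP//B3LYP-D3(BJ)/def2-SVP raises the barrier, counted from the separated molecules, by 4.2 kcal/mol; both barriers are in electronic energy in the gas phase.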